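Take a look at the step on the board today: `c1ccc([C:4]#[N+:7][CH2-:9])cc1.C/[CH:2]=[CH:1]\CC#N>>C[C@@H:2]1[CH2:9][N:7]=[C:4](c2ccccc2)[C@@H:1]1CC#N`. The forecaster thought of the left-hand molecule as an electron-rich and highly reactive dipole with a frontier orbital high in energy. The step drawn here, read from left to right, is a 1,3-dipolar cycloaddition of a nitrile ylide to an alkene. Partner A is `[CH2-:9][N+:7]#[C:4]c1ccccc1`, which bears C4, N7 and C9, and partner B is `C/[CH:2]=[CH:1]\CC#N`, which bears C1 and C2.

You have only the structures for now, so read them with me. C4 bears the phenyl group and is joined to N7, which carries the formal positive charge, and C9 is the methylene end with the formal negative charge. On the other side, C1 carries the cyanomethyl group and C2 the methyl group, and these two groups stand cis across the double bond. Which bonds have to change? Two bonds form, C4-C1 and C9-C2, and C1-C2 drops to a single bond while C4-N7 drops to a double bond. The product is a five-membered ring of four carbons and one nitrogen, with the phenyl group still on C4.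

How high should the climb be? The forecaster reasoned that the alkene was essentially unactivated. It argued that neither the methyl group nor the cyanomethyl group was conjugated with the double bond. It reasoned that donation from the dipole's occupied orbital into the alkene's empty orbital would therefore be restrained. The forecaster expected the barrier above the complex of the two partners to reflect that restrained interaction.

And the lengths at the transition state? The forecaster judged the phenyl-bearing C4 to be the more electrophilic end of the bent ylide, probably mistakenly, since that carbon is usually the nucleophilic end of such an ylide. It judged C1 to be the slightly more electron-poor alkene carbon, probably also mistakenly, since that is more likely to be C2. It reasoned that contact between the methyl group on C2 and the ylide terminus would hold C9-C2 back. The forecaster expected C4-C1 to be clearly the shorter of the two forming bonds, and it expected both to stay long. What should the transition state look like as a whole? The forecaster pictured it sitting midway along the path, neither early nor late.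

Now open the calculation. How do you recognise the saddle point? The optimised structure has a single imaginary frequency of 348i cm-1. Take the phenyl side of that structure, where you find C4-C1 measuring 2.41 Å at the transition state; the forecast of 2.20 Å for C4-C1 proved 0.21 Å too short. Turn to the methyl side, which shows C9-C2 measuring 2.46 Å; the forecast of 2.45 Å for C9-C2 proved 0.01 Å too short, which counts as a hit. For comparison, the ring in the product has C4-C1 measuring 1.53 Å at the product end of the path and C9-C2 measuring 1.55 Å.

Lengths alone leave the position on the path open, so you need a second yardstick. Here is its definition: bond orders are Wiberg bond orders in the IAO basis and charges are IAO charges, at B3LYP-D3(BJ)/def2-SVP. The two new bonds stand at a bond order of 0.22 for C4-C1 at the transition state and a bond order of 0.25 for C9-C2. For the two bonds already present, you find a bond order of 1.65 for C1-C2 and a bond order of 1.43 for C9-N7. How far has each new bond come? C4-C1 has covered 23% of the way to its product bond order, and C9-C2 has covered 26% of the way to its product bond order. The two forming bonds have made 24% of their change in bond order on average. The blind forecast that the transition state would be central does not hold: this is an early transition state. Along the path the bonds change in one stage.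

Where does the charge go at this point? Partner A has given up 0.12 e of charge at the transition state, and partner B has taken up 0.12 e of charge at the transition state.

That leaves the energies, so fix the ground rules. The setting, unless another is named: electronic energy, ωB97M-V/def2-TZVP//B3LYP-D3(BJ)/def2-SVP, the gas phase, with a barrier measured from the complex of the two partners. What does it cost to bend each molecule into shape? Partner A calls for 12.6 kcal/mol of electronic energy to distort partner A into its transition-state shape at B3LYP-D3(BJ)/def2-SVP in the gas phase. Partner B, for its part, calls for 5.8 kcal/mol of electronic energy to distort partner B into its transition-state shape at B3LYP-D3(BJ)/def2-SVP in the gas phase. Once bent, the two meet with an electronic interaction energy of -16.8 kcal/mol between the two distorted partners at the transition state at B3LYP-D3(BJ)/def2-SVP in the gas phase. Across the whole step the calculation gives a reaction energy of -70.6 kcal/mol in electronic energy between the minima at the two ends of the path at ωB97M-V/def2-TZVP//B3LYP-D3(BJ)/def2-SVP in the gas phase. And the height of the pass itself? With the saddle point and the minima on both sides kept as optimised at B3LYP-D3(BJ)/def2-SVP, the barrier in electronic energy above the complex of the two partners in the gas phase comes to 10.4 kcal/mol at B3LYP-D3(BJ)/def2-SVP, 9.9 kcal/mol at B3LYP-D3(BJ)/6-31G(d), 9.5 kcal/mol at PBE0-D3(BJ)/def2-TZVP, 13.0 kcal/mol at ωB97X-D/def2-SVP and 12.7 kcal/mol at ωB97M-V/def2-TZVP. The blind forecast of 12.0 kcal/mol for the barrier in electronic energy above the complex of the two partners at ωB97M-V/def2-TZVP//B3LYP-D3(BJ)/def2-SVP in the gas phase proved 0.7 kcal/mol too low, which counts as a hit.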